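`N#Cc1ccc([C:4]#[N+:7][O-:1])cc1.c1cncc([CH:2]=[CH2:9])c1>>N#Cc1ccc([C:4]2=[N:7][O:1][C@H:2](c3cccnc3)[CH2:9]2)cc1`

`C[C:4]#[N+:7][O-:1].c1cncc([CH:2]=[CH2:9])c1>>C[C:4]1=[N:7][O:1][C@H:2](c2cccnc2)[CH2:9]1`

As drawn, from left to right, either reaction is a 1,3-dipolar cycloaddition of a nitrile oxide to an alkene.

The alkene is the same in both reactions: a pyridine ring with a vinyl group on a carbon meta to the ring nitrogen. C2 is the vinyl carbon attached to that ring, and C9 is the terminal methylene carbon. The other partner is a nitrile oxide in both reactions, a linear chain of three atoms: C4 is triple-bonded to the positively charged N7, which carries the negatively charged O1.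

Two bonds form in each reaction, C4-C9 and O1-C2. No atom leaves and no bond breaks. C9-C2 drops to a single bond, and C4-N7 is drawn triple on the left and double on the right.

Each product is an isoxazoline, a ring of five atoms running C4, N7, O1, C2, C9 and back to C4. The pyridine ring stays on C2, which is drawn as a stereocentre, and C9 is a ring methylene between C2 and C4.

The one change is the group on C4. In the 4-cyanophenyl member, C4 carries a benzene ring with a cyano group para to it. In the methyl member, C4 carries a methyl group. Either group sits directly on an atom of the new bond C4-C9 and stays there in the product. The cyano group itself lies further off and is drawn unchanged.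

All barriers here are electronic energies in the gas phase; a barrier means, for both members, the height above the separated molecules; at 1.0 kcal/mol or less a gap counts as too close to call; the energies at both levels rest on the geometries optimised at B3LYP-D3(BJ)/def2-SVP.

At B3LYP/def2-SVP one finds a barrier of 14.0 kcal/mol for the 4-cyanophenyl member and of 14.3 kcal/mol for the methyl member; at 0.3 kcal/mol apart the two are too close to call.

The barriers at B3LYP-D3(BJ)/def2-SVP are 6.7 kcal/mol for the 4-cyanophenyl member and 8.0 kcal/mol for the methyl member; between the two lies a gap of 1.3 kcal/mol, the 4-cyanophenyl member being the lower.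

Between B3LYP/def2-SVP and B3LYP-D3(BJ)/def2-SVP the two barriers move by -7.3 kcal/mol (the 4-cyanophenyl member) and -6.3 kcal/mol (the methyl member); the gap between the two, counted as the methyl member's barrier less the 4-cyanophenyl member's, changes from +0.3 kcal/mol to +1.3 kcal/mol, by 1.0 kcal/mol.

Over 781 counted pairs, made of 884 reactions of this class, a gap moves by 0.5 kcal/mol in the median where a barrier moves by 7.6 kcal/mol (sizes alone), and by 1.2 kcal/mol or less in eight pairs of ten; the order that is called at B3LYP/def2-SVP, in 420 pairs, stands at B3LYP-D3(BJ)/def2-SVP in 353, is turned round in 8 and is too close to call in 59; this pair is among those counted.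

As for a further pair of this class, the estimate of the gap at B3LYP-D3(BJ)/def2-SVP is the gap at B3LYP/def2-SVP, to within 1.2 kcal/mol in eight cases of ten; a barrier by itself moves by 7.6 kcal/mol in the median, at least twice as far as a gap (0.5 kcal/mol); how true either level is lies outside these numbers.

The gap of this pair moves by 1.0 kcal/mol, which lies within the 1.2 kcal/mol that covers eight cases of ten; and an order that cannot be called at B3LYP/def2-SVP is called at B3LYP-D3(BJ)/def2-SVP: the lower barrier is the 4-cyanophenyl member's.

How often such an estimate holds was counted on some computed cases of the class; for further cases it may hold less often.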